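Which bonds change when this bicyclic lactone splits into two molecules, and what does the step give at two levels of calculation?

The groups on and next to the reacting atoms can be read from the reaction as drawn, `O=C[C@@]1(Br)C[C@H:5]2[C:1](=O)[O:7][C@@H:8]1[CH:2]=[CH:6]2>>O=[C:1]=[O:7].O=C[C@@]1(Br)C[CH:5]=[CH:6][CH:2]=[CH:8]1`. As drawn, from left to right, this step is a retro-Diels-Alder loss of carbon dioxide from the bicyclic adduct of a 2-pyrone and an alkene.

In the reactant, C1 is the carbonyl carbon of the lactone, bonded to its carbonyl oxygen, to the ring oxygen O7 and to the bridgehead C5. C5 bears one hydrogen and is bonded to C6 and to a ring methylene group. The other bridgehead, C8, bears one hydrogen and is bonded to O7, to C2 and to the ring carbon that carries the bromine and the aldehyde group. The methylene group is bonded on its other side to that same carbon. C2 and C6 are the two ends of the ring double bond, each with one hydrogen.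

The product side holds two molecules. One is carbon dioxide, made up of C1, O7 and the carbonyl oxygen. The other is a six-membered carbocycle, a cyclohexadiene with the bromine and the aldehyde group on one ring carbon.

Two bonds break: C5-C1 and C8-O7. No bond joins two atoms that are unbonded in the reactant. C5-C6, C2-C8 and O7-C1 each rise to a double bond, and C6-C2 drops to a single bond.

The geometries come from B3LYP-D3(BJ)/def2-SVP and stay the same at both levels; a reaction energy is the difference between the separate, relaxed molecules of the two sides; all energies are electronic energies in the gas phase. From B3LYP-D3(BJ)/def2-SVP to B3LYP-D3(BJ)/def2-TZVP this step's reaction energy goes from -8.5 kcal/mol to -15.3 kcal/mol: a shift of -6.8 kcal/mol. Over 384 counted steps of this class, the shift has its median at -6.7 kcal/mol; -7.5 kcal/mol to -6.2 kcal/mol holds eight of ten; this step, one of those counted, lies inside that span. For a further step in this class, the estimate of the reaction energy at B3LYP-D3(BJ)/def2-TZVP is the value at B3LYP-D3(BJ)/def2-SVP less 6.7 kcal/mol; the margin is 0.8 kcal/mol, that span's farthest reach from its median; the margin tells how well the one level can stand in for the other in this class, not how accurate either is. On this step: -8.5 kcal/mol less 6.7 kcal/mol gives -15.2 kcal/mol; the calculation at B3LYP-D3(BJ)/def2-TZVP has -15.3 kcal/mol; 0.1 kcal/mol apart, inside the margin. This step's reaction energy is better taken from ωB97M-V/def2-TZVP, which on the same geometries gives -5.3 kcal/mol.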